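Let us begin with the bonds on the board: `Cc1ccc([C:2]#[N+:5][CH-:9]/[CH:4]=[N:3]/C)cc1>>Cc1ccc(-[c:2]2[n:3](C)[cH:4][cH:9][n:5]2)cc1`. One bond has to be made, C2-N3, and it closes the ring; as drawn, none breaks outright. The rest is a reshuffling among bonds that stay. C2-N5 drops from a triple to a double bond, C4-N3 drops to a single bond, and C9-C4 rises to a double bond. In the drawn reactant, N5 carries the formal positive charge and C9 the formal negative one, while C2 bears the methylphenyl ring and N3 its methyl group. The product holds a five-membered ring. As drawn, from left to right, this step is a ring closure of a C-imidoyl nitrile ylide to an imidazole.

So we have three things to ask. How high is the saddle point between these two minima? How does that height respond when we change the kind of energy? And how does it respond to the method and the surrounding medium?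

We fix our convention now: unless the sentence names something else, read every energy as electronic energy at ωB97M-V/def2-TZVP on geometries from B3LYP-D3(BJ)/def2-SVP in the gas phase and every barrier as measured from the minimum at the reactant end of the path. For the ring closure, the calculation finds a 0.9 kcal/mol barrier in electronic energy above the minimum at the reactant end of the path at ωB97M-V/def2-TZVP//B3LYP-D3(BJ)/def2-SVP in the gas phase.

Now we walk through the kinds of energy. Zero-point energy is the vibrational energy that a molecule keeps even at absolute zero. With that term included, we write a 0.8 kcal/mol barrier in electronic energy with zero-point energy above the minimum at the reactant end of the path at ωB97M-V/def2-TZVP//B3LYP-D3(BJ)/def2-SVP in the gas phase. Enthalpy is our next stop, with a 0.2 kcal/mol barrier in enthalpy above the minimum at the reactant end of the path at ωB97M-V/def2-TZVP//B3LYP-D3(BJ)/def2-SVP in the gas phase. Free energy brings a 1.1 kcal/mol barrier in free energy (harmonic, 1 atm) above the minimum at the reactant end of the path at ωB97M-V/def2-TZVP//B3LYP-D3(BJ)/def2-SVP in the gas phase. Giving the low modes their own treatment, we arrive at a 1.1 kcal/mol barrier in free energy (low modes after Grimme, 1 atm) above the minimum at the reactant end of the path at ωB97M-V/def2-TZVP//B3LYP-D3(BJ)/def2-SVP in the gas phase. The standard state is the remaining choice, and there we write a 1.1 kcal/mol barrier in free energy (harmonic, 1 M) above the minimum at the reactant end of the path at ωB97M-V/def2-TZVP//B3LYP-D3(BJ)/def2-SVP in the gas phase. Both choices at once leave us with a 1.1 kcal/mol barrier in free energy (low modes after Grimme, 1 M) above the minimum at the reactant end of the path at ωB97M-V/def2-TZVP//B3LYP-D3(BJ)/def2-SVP in the gas phase.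

The level that supplied the geometries offers its own view of these terms. Going from electronic energy to enthalpy at B3LYP-D3(BJ)/def2-SVP in the gas phase moves the barrier, counted from the minimum at the reactant end of the path, by 0.7 kcal/mol: the two values count as about the same. Likewise, going from electronic energy to free energy (harmonic, 1 M) at B3LYP-D3(BJ)/def2-SVP in the gas phase moves the barrier, counted from the minimum at the reactant end of the path, by 0.2 kcal/mol: the two values count as about the same.

What happens when we change the method? Keeping the structures of the saddle point and of the minima on both sides as B3LYP-D3(BJ)/def2-SVP gave them, the barrier in electronic energy above the minimum at the reactant end of the path in the gas phase is 1.4 kcal/mol at B3LYP-D3(BJ)/def2-SVP, 1.6 kcal/mol at B3LYP-D3(BJ)/def2-TZVP, 1.8 kcal/mol at M06-2X/6-31G(d), 1.6 kcal/mol at PBE0-D3(BJ)/def2-TZVP and 0.9 kcal/mol at ωB97M-V/def2-TZVP. Each method can also be set against the one behind the geometries. In electronic energy in the gas phase, the change from B3LYP-D3(BJ)/def2-SVP to B3LYP-D3(BJ)/def2-TZVP//B3LYP-D3(BJ)/def2-SVP moves the barrier, counted from the minimum at the reactant end of the path, by 0.2 kcal/mol: the two values count as about the same. Then, in electronic energy in the gas phase, the change from B3LYP-D3(BJ)/def2-SVP to M06-2X/6-31G(d)//B3LYP-D3(BJ)/def2-SVP moves the barrier, counted from the minimum at the reactant end of the path, by 0.4 kcal/mol: the two values count as about the same. Likewise, in electronic energy in the gas phase, the change from B3LYP-D3(BJ)/def2-SVP to PBE0-D3(BJ)/def2-TZVP//B3LYP-D3(BJ)/def2-SVP moves the barrier, counted from the minimum at the reactant end of the path, by 0.2 kcal/mol: the two values count as about the same.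

And what happens when a continuum surrounds the molecule? At B3LYP-D3(BJ)/def2-SVP, in electronic energy, a conductor-like polarizable continuum model of acetonitrile in place of the gas phase raises the barrier, counted from the minimum at the reactant end of the path, by 1.2 kcal/mol. Beside that entry, at B3LYP-D3(BJ)/def2-SVP, in electronic energy, the SMD (solvation model based on density) continuum model of acetonitrile in place of the gas phase raises the barrier, counted from the minimum at the reactant end of the path, by 1.3 kcal/mol. We turn to the other solvent on our board. At B3LYP-D3(BJ)/def2-SVP, in electronic energy, a conductor-like polarizable continuum model of toluene in place of the gas phase moves the barrier, counted from the minimum at the reactant end of the path, by 0.6 kcal/mol: the two values count as about the same. In the same way, at B3LYP-D3(BJ)/def2-SVP, in electronic energy, the SMD (solvation model based on density) continuum model of toluene in place of the gas phase moves the barrier, counted from the minimum at the reactant end of the path, by 0.7 kcal/mol: the two values count as about the same.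

Where does the step lead? It leads to `Cc1ccc(-c2nccn2C)cc1`. The ring closure has a reaction energy of -58.7 kcal/mol in electronic energy between the minima at the two ends of the path at B3LYP-D3(BJ)/def2-SVP in the gas phase. The step shows a reaction energy of -67.4 kcal/mol in electronic energy between the minima at the two ends of the path at ωB97M-V/def2-TZVP//B3LYP-D3(BJ)/def2-SVP in the gas phase.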